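`Fc1c(F)c(F)c(/[CH:8]=[CH:9]/[CH2:5][B:4](Cl)Cl)c(F)c1F>>Fc1c(F)c(F)c([C@H:8]([CH:9]=[CH2:5])[B:4](Cl)Cl)c(F)c1F`

`N#CC/[CH:8]=[CH:9]/[CH2:5][B:4](Cl)Cl>>N#CC[C@H:8]([CH:9]=[CH2:5])[B:4](Cl)Cl`

One class holds both reactions shown: taken from left to right as drawn, either one is a 1,3-borotropic shift of an allylboron compound.

The single change between the two structures is the group on C8: a pentafluorophenyl ring in the pentafluorophenyl member, a cyanomethyl group in the cyanomethyl member. The left-hand side of each reaction is a chain of three carbons, C5, C9 and C8, with a trans double bond between C9 and C8. Boron B4, bearing two chlorine atoms, stands on the methylene end C5, and C8 carries one hydrogen and the varied group. On the right-hand side, B4 with its two chlorine atoms stands on C8, which has become a stereocentre bearing hydrogen, boron, C9 and the varied group, while C9 and C5 make up a terminal vinyl group. The same bonds change in both members. B4-C8 forms and B4-C5 breaks; C5-C9 rises to a double bond and C9-C8 drops to a single bond. The varied group stands on C8, an atom whose bonds change, on both sides of both reactions. In the pentafluorophenyl member, a ring carbon is the point of attachment to C8, and the five fluorine atoms occupy the remaining five ring carbons. In the cyanomethyl member, a methylene carbon is the point of attachment to C8, and the cyano group stands on that methylene carbon, one atom removed from C8.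

Structures are not part of the comparison: reactants and products are those of B3LYP-D3(BJ)/def2-SVP, and so are the harmonic frequencies; both reaction energies are defined alike: the difference between the reactant and the product, each at its lowest located minimum, with the left-hand side subtracted; which member has the lower, that is the more negative, reaction energy is said only for differences above 1.0 kcal/mol; only the kind of energy changes; level and medium stay B3LYP-D3(BJ)/def2-SVP and the gas phase; free energy is meant at 298.15 K, with each molecule as an ideal gas at 1 atm. Taken in electronic energy, the reaction energy is 4.8 kcal/mol in the pentafluorophenyl member's case and 1.7 kcal/mol in the cyanomethyl member's, so that the cyanomethyl member lies 3.1 kcal/mol lower. In free energy, 4.9 kcal/mol is computed as the reaction energy of the pentafluorophenyl member, 2.8 kcal/mol as that of the cyanomethyl member; the cyanomethyl member's reaction energy is the lower of the two, by 2.1 kcal/mol. The difference, the cyanomethyl member's reaction energy less the pentafluorophenyl member's, is itself a reaction energy: that of a formal exchange, the cyanomethyl member's reaction run forwards and the pentafluorophenyl member's run backwards. On going from electronic energy to free energy the reaction energy of the pentafluorophenyl member shifts by +0.1 kcal/mol, the one of the cyanomethyl member by +1.1 kcal/mol; the difference was -3.1 kcal/mol and becomes -2.1 kcal/mol: a change of 1.0 kcal/mol. For this class the count runs over 128 pairs, which draw on 93 reactions: one reaction energy shifts by 0.7 kcal/mol and a pair's difference by 1.3 kcal/mol (median sizes); in eight pairs out of ten the difference changes by 2.0 kcal/mol at most; of 103 pairs with a lower member in electronic energy, that member is still the lower in free energy in 96, the other one in none, and the call is too close in 7; this pair is one of the pairs counted for the class. On a further pair from this class, the difference in electronic energy is kept as the estimate in free energy, with 2.0 kcal/mol either way covering eight cases out of ten; of the 103 ranked pairs the ranking survives in 96; single reaction energies are shifted no more than differences in this class: 0.7 kcal/mol against 1.3 kcal/mol in the median; whether the harmonic treatment is right in itself, these counts do not say. The rule, applied to this pair, misses by 1.0 kcal/mol, within the 2.0 kcal/mol allowed; the cyanomethyl member stays the lower member, in electronic energy and in free energy.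

How often such an estimate holds was counted on some computed cases of the class; for further cases it may hold less often.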